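Two bonds have to be made in `C[C:6]#[N+:7][O-:2].COC(=O)C1=CC(=O)[CH:1]=[CH:3]C1=O>>COC(=O)C1=CC(=O)[C@H:1]2[O:2][N:7]=[C:6](C)[C@H:3]2C1=O`: C6-C3 forms and O2-C1 forms. These new bonds close a ring of five atoms, C1, O2, N7, C6 and C3, fused to the six-membered ring that carries the ester group. C3-C1 drops to a single bond, and C6-N7, drawn as a triple bond on the left of the arrow, is drawn as a double bond on the right. The step drawn here, read from left to right, is a 1,3-dipolar cycloaddition of a nitrile oxide to an alkene.

How high is the barrier of this step? One saddle point can be quoted in several kinds of energy, so which kind is meant by the word? And from which starting point does the count begin? Read every energy as electronic energy at ωB97M-V/def2-TZVP on geometries from B3LYP-D3(BJ)/def2-SVP in the gas phase unless the sentence names something else, and every barrier as measured from the separated molecules. On this convention the step has a 6.4 kcal/mol barrier at ωB97M-V/def2-TZVP//B3LYP-D3(BJ)/def2-SVP in the gas phase, in electronic energy, above the separated molecules.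

What does each further term do to that figure? With zero-point energy included, the calculation arrives at a 7.4 kcal/mol barrier at ωB97M-V/def2-TZVP//B3LYP-D3(BJ)/def2-SVP in the gas phase, in electronic energy with zero-point energy, above the separated molecules. The enthalpy of activation is the enthalpy difference between the transition state and the starting point of the count, which adds the zero-point and thermal terms to the electronic energy difference. The saddle point then stands at a 6.7 kcal/mol barrier at ωB97M-V/def2-TZVP//B3LYP-D3(BJ)/def2-SVP in the gas phase, in enthalpy, above the separated molecules. At B3LYP-D3(BJ)/def2-SVP in the gas phase, enthalpy in place of electronic energy moves the barrier, counted from the separated molecules, by 0.3 kcal/mol, which counts as about the same.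

Free energy is the next kind, beginning with the harmonic treatment. That treatment yields a 20.1 kcal/mol barrier at ωB97M-V/def2-TZVP//B3LYP-D3(BJ)/def2-SVP in the gas phase, in free energy (harmonic, 1 atm), above the separated molecules. At B3LYP-D3(BJ)/def2-SVP in the gas phase, free energy (harmonic, 1 atm) in place of electronic energy raises the barrier, counted from the separated molecules, by 13.7 kcal/mol. Low modes treated after Grimme bring a 20.3 kcal/mol barrier at ωB97M-V/def2-TZVP//B3LYP-D3(BJ)/def2-SVP in the gas phase, in free energy (low modes after Grimme, 1 atm), above the separated molecules. The standard state remains to be varied. The harmonic treatment now comes to an 18.2 kcal/mol barrier at ωB97M-V/def2-TZVP//B3LYP-D3(BJ)/def2-SVP in the gas phase, in free energy (harmonic, 1 M), above the separated molecules. With the Grimme treatment of the low modes the step has an 18.4 kcal/mol barrier at ωB97M-V/def2-TZVP//B3LYP-D3(BJ)/def2-SVP in the gas phase, in free energy (low modes after Grimme, 1 M), above the separated molecules. At B3LYP-D3(BJ)/def2-SVP in the gas phase, free energy (low modes after Grimme, 1 M) in place of electronic energy raises the barrier, counted from the separated molecules, by 12.0 kcal/mol.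

How far apart do the two possible zeros lie? Counted from the complex of the two partners the barrier in electronic energy at B3LYP-D3(BJ)/def2-SVP in the gas phase is 13.4 kcal/mol higher than counted from the separated molecules. One caution: in a basis of this size each partner borrows the other's basis functions once the two are close, which lowers the complex and the transition state by a few kcal/mol against the separated molecules (basis-set superposition). The complex is a minimum of its own at the reactant end of the path. The step then has a 16.5 kcal/mol barrier at ωB97M-V/def2-TZVP//B3LYP-D3(BJ)/def2-SVP in the gas phase, in electronic energy, above the complex of the two partners. Free energy from the same complex comes to a 17.6 kcal/mol barrier at ωB97M-V/def2-TZVP//B3LYP-D3(BJ)/def2-SVP in the gas phase, in free energy (low modes after Grimme, 1 M), above the complex of the two partners.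

Where does the step lead? The step shows a reaction energy of -21.2 kcal/mol at B3LYP-D3(BJ)/def2-SVP in the gas phase, in electronic energy, between the minima at the two ends of the path. The step has a reaction energy of -31.7 kcal/mol at ωB97M-V/def2-TZVP//B3LYP-D3(BJ)/def2-SVP in the gas phase, in electronic energy, between the minima at the two ends of the path.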